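You have two bonds to make in `N#Cc1cccc([N:9]=[N+:3]=[N-:7])c1.C[C:5]#[C:8]C(F)F>>C[c:5]1[n:7][n:3][n:9](-c2cccc(C#N)c2)[c:8]1C(F)F`, N9-C8 and N7-C5, and none to break. As drawn, from left to right, this step is a 1,3-dipolar cycloaddition of an azide to an alkyne. Now read the partners. Which atoms meet? The azide chain runs N9, N3, N7, and N9 carries the benzene ring with the cyano group. On the alkyne, C5 carries the methyl group and C8 the difluoromethyl group. N9 bonds to the carbon with the difluoromethyl group, N7 bonds to the carbon with the methyl group, and the product holds a five-membered ring of C5, N7, N3, N9 and C8.

How do you get a barrier for this step? You need a saddle point between the two ends. In this calculation the saddle point and the minima on both sides were optimised at B3LYP-D3(BJ)/def2-SVP in the gas phase, and every other level here is a single point on those geometries. That leaves you two open questions. How high is the barrier at the geometry's own level? And how far does that number differ at other levels, with the geometries held as they are?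

Start at home. Unless something else is named, barriers are counted from the complex of the two partners and given in electronic energy, in the gas phase, at B3LYP-D3(BJ)/def2-SVP. The calculation gives a 19.0 kcal/mol barrier above the complex of the two partners, in electronic energy at B3LYP-D3(BJ)/def2-SVP in the gas phase. For the whole step you get a reaction energy that comes to -63.5 kcal/mol between the minima at the two ends of the path, in electronic energy at B3LYP-D3(BJ)/def2-SVP in the gas phase.

What happens if you change the basis set alone? The step then has a 17.4 kcal/mol barrier above the complex of the two partners, in electronic energy at B3LYP-D3(BJ)/6-31G(d)//B3LYP-D3(BJ)/def2-SVP in the gas phase. The whole step carries a reaction energy that comes to -65.5 kcal/mol between the minima at the two ends of the path, in electronic energy at B3LYP-D3(BJ)/6-31G(d)//B3LYP-D3(BJ)/def2-SVP in the gas phase. Set against B3LYP-D3(BJ)/def2-SVP, B3LYP-D3(BJ)/6-31G(d)//B3LYP-D3(BJ)/def2-SVP lowers the barrier, counted from the complex of the two partners, by 1.6 kcal/mol; both barriers are in electronic energy in the gas phase.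

Now take another functional on the same basis set. What do you read there? The step shows a 22.5 kcal/mol barrier above the complex of the two partners, in electronic energy at ωB97X-D/def2-SVP//B3LYP-D3(BJ)/def2-SVP in the gas phase. From end to end you have a reaction energy that comes to -71.2 kcal/mol between the minima at the two ends of the path, in electronic energy at ωB97X-D/def2-SVP//B3LYP-D3(BJ)/def2-SVP in the gas phase. Set against B3LYP-D3(BJ)/def2-SVP, ωB97X-D/def2-SVP//B3LYP-D3(BJ)/def2-SVP raises the barrier, counted from the complex of the two partners, by 3.5 kcal/mol; both barriers are in electronic energy in the gas phase.

One case remains, with functional and basis set both swapped. Which number stands there? The saddle point carries a 23.7 kcal/mol barrier above the complex of the two partners, in electronic energy at M06-2X/6-311+G(d,p)//B3LYP-D3(BJ)/def2-SVP in the gas phase. The whole step has a reaction energy that comes to -64.0 kcal/mol between the minima at the two ends of the path, in electronic energy at M06-2X/6-311+G(d,p)//B3LYP-D3(BJ)/def2-SVP in the gas phase. Set against B3LYP-D3(BJ)/def2-SVP, M06-2X/6-311+G(d,p)//B3LYP-D3(BJ)/def2-SVP raises the barrier, counted from the complex of the two partners, by 4.7 kcal/mol; both barriers are in electronic energy in the gas phase.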